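Two new bonds have to be made in `[CH:6]#[N+:2][CH2-:4].CN(C)C(=O)[C:5]1=[CH:1]CCC1>>CN(C)C(=O)[C@@:5]12CCC[C@@H:1]1[CH:6]=[N:2][CH2:4]2`: C6-C1 and C4-C5. C1-C5 drops to a single bond, N2-C6 goes from a triple to a double bond, and the drawing marks no bond as broken outright. C4 is the methylene end of the ylide and C6 its carbon with one hydrogen, with N2 between them. On the alkene, C5 carries the dimethylamide group and C1 a hydrogen, and both atoms belong to a five-membered carbocycle. The step drawn here, read from left to right, is a 1,3-dipolar cycloaddition of a nitrile ylide to an alkene. The product holds a new five-membered ring that shares C1-C5 with the old one.

The saddle point and the minima on both sides were optimised at B3LYP-D3(BJ)/def2-SVP in gas phase. The saddle point has the s-trans shape: the non-reacting carbonyl group on C5 has its oxygen on the side of its bond to C5 away from the double bond C1-C5. How high is the barrier on these geometries, and how far does the number differ from one level to another? What does the reaction energy come to at each level?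

Unless the sentence names something else, read every energy as electronic energy at B3LYP-D3(BJ)/def2-SVP in the gas phase and every barrier as measured from the separated molecules. The step has a 2.2 kcal/mol barrier at B3LYP-D3(BJ)/def2-SVP in the gas phase, in electronic energy, above the separated molecules. The conversion of the two molecules into the bicyclic product comes with a -69.7 kcal/mol reaction energy at B3LYP-D3(BJ)/def2-SVP in the gas phase, in electronic energy, between the separate, relaxed molecules of the two sides.

Each further level is a single point on these structures. The next in line is M06-2X/6-31G(d). Its single points yield a 1.7 kcal/mol barrier at M06-2X/6-31G(d)//B3LYP-D3(BJ)/def2-SVP in the gas phase, in electronic energy, above the separated molecules. Another starting point is the complex of the two partners, and from there the calculation counts a 10.3 kcal/mol barrier at M06-2X/6-31G(d)//B3LYP-D3(BJ)/def2-SVP in the gas phase, in electronic energy, above the complex of the two partners. For the whole step the same single points yield a -79.6 kcal/mol reaction energy at M06-2X/6-31G(d)//B3LYP-D3(BJ)/def2-SVP in the gas phase, in electronic energy, between the separate, relaxed molecules of the two sides. With B3LYP-D3(BJ)/def2-SVP as the reference, M06-2X/6-31G(d)//B3LYP-D3(BJ)/def2-SVP moves the barrier, counted from the separated molecules, by no more than 0.5 kcal/mol, in electronic energy in the gas phase: the two values count as about the same.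

The remaining level is PBE0-D3(BJ)/def2-SVP. Here the step has a -79.8 kcal/mol reaction energy at PBE0-D3(BJ)/def2-SVP//B3LYP-D3(BJ)/def2-SVP in the gas phase, in electronic energy, between the separate, relaxed molecules of the two sides. And the barrier? With B3LYP-D3(BJ)/def2-SVP as the reference, PBE0-D3(BJ)/def2-SVP//B3LYP-D3(BJ)/def2-SVP moves the barrier, counted from the separated molecules, by no more than 0.9 kcal/mol, in electronic energy in the gas phase: the two values count as about the same. The figure itself is a 1.3 kcal/mol barrier at PBE0-D3(BJ)/def2-SVP//B3LYP-D3(BJ)/def2-SVP in the gas phase, in electronic energy, above the separated molecules. The complex of the two partners serves again as the second starting point, with a 9.1 kcal/mol barrier at PBE0-D3(BJ)/def2-SVP//B3LYP-D3(BJ)/def2-SVP in the gas phase, in electronic energy, above the complex of the two partners. Keep basis-set superposition in mind: with a double-zeta basis, partners that sit close use each other's basis functions, so the complex and the saddle point both come out a few kcal/mol too low relative to the separated molecules.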